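Let us put the starting material on the board, `OC[C@H]1[N:8]([CH2:5][CH3:4])[CH2:9]1`, and read it as drawn. N8 sits in a three-membered ring with C9 and the stereocentre, and that stereocentre carries the hydroxymethyl group. On N8 hangs an ethyl group: C5 is the methylene bound to nitrogen, C4 is the methyl end, and H4 is one of its hydrogens. C9 is the ring methylene, and H9 is one of its hydrogens.

On the right-hand side we have three molecules: `[CH2:4]=[CH2:5]`, `[H][H]` and `OC[C@@H]1[CH:9]=[N:8]1`. Reading across the arrow, C5-N8 breaks, C4-H4 breaks and C9-H9 breaks. H4-H9 forms as the new bond of the hydrogen molecule. C4-C5 rises to a double bond in the ethene, and N8-C9 rises to a double bond inside the small ring. At the saddle point the reacting atoms C4, H4, H9, C9, N8 and C5 form a ring of six atoms. The hydroxymethyl group and its carbon take no part in the bond changes.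

The saddle point and the minima on both sides of it are optimised at B3LYP-D3(BJ)/def2-SVP, and every other level we write down is a single point on those structures. What do we want to know? How high is the climb to this saddle point, and how far does the value move when we change the level? We need a convention for that: unless something else is named, an energy here is an electronic energy at B3LYP-D3(BJ)/def2-SVP in the gas phase, and a barrier is counted from the minimum at the reactant end of the path.

We take the shifts one level at a time, beginning with the same functional and basis set with the dispersion term taken off. The calculation gives that going from B3LYP-D3(BJ)/def2-SVP to B3LYP/def2-SVP//B3LYP-D3(BJ)/def2-SVP, in electronic energy in the gas phase, raises the barrier, counted from the minimum at the reactant end of the path, by 1.3 kcal/mol. Next we change both functional and basis set, and here the calculation finds that going from B3LYP-D3(BJ)/def2-SVP to M06-2X/def2-TZVP//B3LYP-D3(BJ)/def2-SVP, in electronic energy in the gas phase, raises the barrier, counted from the minimum at the reactant end of the path, by 4.6 kcal/mol. For the third level on our board, going from B3LYP-D3(BJ)/def2-SVP to ωB97M-V/def2-TZVP//B3LYP-D3(BJ)/def2-SVP, in electronic energy in the gas phase, raises the barrier, counted from the minimum at the reactant end of the path, by 4.8 kcal/mol.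

Now the barriers themselves, in the same order of levels. According to the calculation, keeping the structures of the saddle point and of the minima on both sides as B3LYP-D3(BJ)/def2-SVP gave them, the barrier in electronic energy above the minimum at the reactant end of the path in the gas phase is 89.8 kcal/mol at B3LYP-D3(BJ)/def2-SVP, 91.0 kcal/mol at B3LYP/def2-SVP, 94.4 kcal/mol at M06-2X/def2-TZVP and 94.6 kcal/mol at ωB97M-V/def2-TZVP.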